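Start with what sits on the reacting atoms, all of which you can read from the drawing: `O=[S@:7]1[CH2:8][C:9](Oc2ccccc2)=[CH:6][CH2:3][O:5]1>>O=[S:7]=[O:5].c1ccc(O[C:9](=[CH2:8])[CH:6]=[CH2:3])cc1`. C9 carries a phenoxy group, attached through its oxygen, and a double bond joins C9 to C6, which carries one hydrogen. C8 and C3 are both methylene carbons: C8 stands between C9 and S7, and C3 between C6 and O5. S7 also carries a doubly bonded oxygen with no label, and the drawing gives this sulfur a defined configuration. As drawn, from left to right, this step is a retro-hetero-Diels-Alder loss of sulfur dioxide from a sultine to a diene.

What ring does the reactant have? Count round it from S7 through C8, C9, C6, C3 and O5, then back to S7: six atoms, with the sulfur and O5 as neighbours. Which bonds have to go? Two bonds break, C8-S7 and C3-O5, and these are the two ring bonds that tie the sulfur and O5 to the carbon chain. What happens to the bonds that remain? O5-S7 rises to a double bond, and S7 now bears two doubly bonded oxygens in `O=S=O`. Along the carbon chain, C8-C9 and C6-C3 each rise to a double bond, while C9-C6 drops to a single bond. The four carbons come away as the open-chain diene `[CH2:3]=[CH:6][C:9](=[CH2:8])Oc1ccccc1`, with C8 and C3 as its methylene ends and the phenoxy group on C9. Does any hydrogen move? No: C8 and C3 keep two hydrogens each, and C6 keeps its one.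

Barriers from the reactant at its lowest located minimum, in electronic energy, in the gas phase, on geometries optimised at B3LYP-D3(BJ)/def2-SVP. From B3LYP-D3(BJ)/def2-SVP to ωB97M-V/def2-TZVP this step's barrier goes from 17.7 kcal/mol to 21.0 kcal/mol: by +3.3 kcal/mol. Among the 96 steps of its class computed alike the median move is +5.0 kcal/mol; between +3.5 kcal/mol and +7.9 kcal/mol lie eight of ten: this step lies under the lower end of that span. In eight of ten or more of these steps the class's median, added to the barrier at B3LYP-D3(BJ)/def2-SVP, gave the barrier at ωB97M-V/def2-TZVP to within 2.9 kcal/mol: on a next step of the class computed alike allow for that much. This step's own sum, 22.7 kcal/mol, misses its barrier at ωB97M-V/def2-TZVP by 1.7 kcal/mol: within the allowance; the allowance is the longer of the span's two sides, so a step beyond the span's nearer end can still lie within the allowance; without the median added the miss is 3.3 kcal/mol; this step is itself among the 96 steps counted.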